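As drawn, the reactant `[H]/[N:3]=[CH:1]/[CH:7](O)[CH:5]([OH:2])NN` is a short chain with a heteroatom on every carbon. C5 carries the hydroxyl group made of O2 and H2 as well as a hydrazino group. Its neighbour C7 carries a second hydroxyl group and is joined to the imine carbon C1, which is doubly bonded to N3. With labels, the reaction is `[H]/[N:3]=[CH:1]/[CH:7](O)[CH:5](NN)[OH:2]>>NN[CH:5]=[O:2].O/[CH:7]=[CH:1]\[NH2:3]`. O2, C5, C7, C1 and N3 form a chain of five atoms, and H2 closes it to the ring of six reacting atoms. N3-H2 forms, O2-H2 breaks and C5-C7 breaks. C5-O2 rises to a double bond, C7-C1 rises to a double bond, and N3-C1 drops to a single bond. The two products are `NNC=O`, which keeps the hydrazino group, and `[NH2:3]/[CH:1]=[CH:7]\O`, which keeps the hydroxyl group on C7.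

From the structures alone, one would expect a cyclic fragmentation in which the hydrogen shift and the carbon-carbon cleavage are coupled. The forecaster reasoned that nothing in the step calls for a discrete intermediate, so that the path should run in one stage. It reasoned that the imine nitrogen should accept the hydroxyl hydrogen readily, and it expected O2-H2 to change before C5-C7. The forecaster thought that the carbon-carbon link would be the strongest of the three. The transition state was expected to be central. The forecaster argued that the two substituents on C5 and C7 should ease the cleavage, yet it expected a costly climb because a carbon-carbon single bond has to be given up.

Two conventions are needed to follow the path: the level is B3LYP-D3(BJ)/def2-SVP in the gas phase and the energies are given in electronic energy, unless something else is named; a barrier is counted from the minimum at the reactant end of the path. In addition, the bond orders are of Wiberg's kind, in the IAO basis and the charges are IAO charges.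

The place to look at is the top of the profile, where H2 stands between its two heteroatoms and the C5-C7 link can be judged beside it: at 38% of the stretch of the path in which the bonds change the electronic energy at B3LYP-D3(BJ)/def2-SVP in the gas phase is 23.7 kcal/mol above the minimum at the reactant end of the path, with N3-H2 at 1.15 Å (bond order 0.60), O2-H2 at 1.40 Å (0.29), C5-C7 at 1.84 Å (0.62). As for the saddle point, the transition state lies at 38% of the stretch of the path in which the bonds change. On its position, the blind forecast that the transition state would be central holds: judged by how far the bond changes have come, the transition state is central.

For the height of the climb the calculation gives a barrier of 23.7 kcal/mol in electronic energy above the minimum at the reactant end of the path at B3LYP-D3(BJ)/def2-SVP in the gas phase. A single-point refinement on the same geometry gives a barrier of 30.6 kcal/mol in electronic energy above the minimum at the reactant end of the path at ωB97M-V/def2-TZVP//B3LYP-D3(BJ)/def2-SVP in the gas phase. On the height, the blind forecast of 36.0 kcal/mol for the barrier in electronic energy above the minimum at the reactant end of the path at B3LYP-D3(BJ)/def2-SVP in the gas phase came out 12.3 kcal/mol too high.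

How do the three bonds compare at the saddle point? The calculation finds that at the transition state, N3-H2 and O2-H2 are about equally far along, and that O2-H2 is further along than C5-C7 at the transition state. Over the path as a whole, O2-H2 is half changed at 33% of the stretch of the path in which the bonds change, while C5-C7 is half changed at 48% of that stretch. On the sequence, the blind forecast that O2-H2 would change before C5-C7 along the path has the numbers leaning in its favour: they put O2-H2 ahead, though not by enough on every measure for a firm call.

What remains is the product end, where the question is how much is left of the contact between the two fragments and where the energy stands: at 98% of the stretch of the path in which the bonds change the electronic energy at B3LYP-D3(BJ)/def2-SVP in the gas phase is -0.4 kcal/mol above the minimum at the reactant end of the path, with N3-H2 at 1.01 Å (bond order 0.87), O2-H2 at 2.04 Å (0.03), C5-C7 at 2.49 Å (0.08). On the shape of the profile between the two ends, the blind forecast that the path would run in one stage holds: the path has a single stage.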